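`COc1cccc([C@H:1]([CH:3]=[CH2:5])[S:6][C:4]#[N:8])c1`

C1 carries the aryl ring with its meta methoxy group, the vinyl group made up of C3 and C5, and the sulfur S6. S6 is joined to the cyano carbon C4, and C4 is triple bonded to N8. The other end of the vinyl group, C5, is a methylene end. The step as drawn is `COc1cccc([C@H:1]([CH:3]=[CH2:5])[S:6][C:4]#[N:8])c1>>COc1cccc(/[CH:1]=[CH:3]/[CH2:5][N:8]=[C:4]=[S:6])c1`. As drawn, from left to right, this step is a [3,3]-sigmatropic rearrangement of an allylic cyanate or thiocyanate to an isocyanate or isothiocyanate.

S6-C1 breaks, and N8-C5 forms as a new bond. C3-C5 drops to a single bond, and C1-C3 rises to a double bond. C4-S6 rises to a double bond as well, and C4 ends up with double bonds to both N8 and S6.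

From these structures one would expect a path of one stage, through a single cyclic transition state of six atoms with no intermediate. The forecaster reasoned that the aryl ring on C1 would delocalize the charge or radical character developing there as S6-C1 stretched. It also expected the new C1-C3 double bond to gain from conjugation with the ring. The forecaster judged the carbon-sulfur bond to be weak, and it concluded that S6-C1 should change before N8-C5. The forecaster thought the product the more stable side, and it judged that an exothermic shift of this kind would have a central transition state. It expected the benzylic position to lower the barrier of the unsubstituted allylic thiocyanate somewhat.

Now the path itself. Unless something else is named, an energy here is an electronic energy at B3LYP-D3(BJ)/def2-SVP in the gas phase and a barrier is counted from the minimum at the reactant end of the path. Bond orders are Wiberg bond orders in the IAO basis. The bonds to watch are N8-C5 and S6-C1. The point at 3% of the stretch of the path in which the bonds change has an electronic energy at B3LYP-D3(BJ)/def2-SVP in the gas phase of 4.2 kcal/mol above the minimum at the reactant end of the path, with 2.94 Å for N8-C5 (bond order 0.02), 2.03 Å for S6-C1 (0.78).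

Where does the transition state lie? The transition state lies at 50% of the stretch of the path in which the bonds change. For the barrier the calculation gives a 22.8 kcal/mol barrier in electronic energy above the minimum at the reactant end of the path at ωB97M-V/def2-TZVP//B3LYP-D3(BJ)/def2-SVP in the gas phase, beside a 12.3 kcal/mol barrier in electronic energy above the minimum at the reactant end of the path at B3LYP-D3(BJ)/def2-SVP in the gas phase. The blind forecast of 24.0 kcal/mol for the barrier in electronic energy above the minimum at the reactant end of the path at B3LYP-D3(BJ)/def2-SVP in the gas phase was 11.7 kcal/mol too high.

How far have the two bonds moved at that saddle point? The blind forecast that the transition state would be central holds: at the transition state the two forming and breaking bonds stand, on average, at 47% of their change in bond order; under 40% counts as early and over 60% as late, so it is central; the per cent of the stretch measures something else, the place on the way.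

Do the bonds change together or one after the other? The blind forecast that S6-C1 would change before N8-C5 along the path holds: along the path S6-C1 changes before N8-C5. S6-C1 is half changed at 33% of the stretch of the path in which the bonds change, and N8-C5 is half changed at 65% of that stretch. As for the shape of the path, the blind forecast that the path would run in one stage holds: along the path the bonds change in one stage.

Then N8-C5 is the bond to look at, with S6-C1 beside it. The point at 76% of the stretch of the path in which the bonds change has an electronic energy at B3LYP-D3(BJ)/def2-SVP in the gas phase of 3.2 kcal/mol above the minimum at the reactant end of the path, with 1.69 Å for N8-C5 (bond order 0.74), 2.89 Å for S6-C1 (0.06). The path goes on beyond the point at 76% of that stretch: the energy there is still 18.9 kcal/mol above the minimum at the product end of the path. The whole step has a reaction energy of -15.7 kcal/mol in electronic energy between the minima at the two ends of the path at B3LYP-D3(BJ)/def2-SVP in the gas phase. With the geometries unchanged, a better level, ωB97M-V/def2-TZVP, gives this step a reaction energy of -6.7 kcal/mol.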